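`[CH2:3]=[NH+:9][CH2-:7].C[C:5]#[C:1]C1CCC1`

Start with what sits on the reacting atoms. C3 and C7 are bare methylene ends on either side of N9, which carries one hydrogen and the formal positive charge, while C7 carries the formal negative charge. On the alkyne, C5 bears a methyl group and C1 a cyclobutyl group. Here is the step as drawn: `[CH2:3]=[NH+:9][CH2-:7].C[C:5]#[C:1]C1CCC1>>C[C:5]1=[C:1](C2CCC2)[CH2:7][NH:9][CH2:3]1`. As drawn, from left to right, this step is a 1,3-dipolar cycloaddition of an azomethine ylide to an alkyne. C3-C5 and C7-C1 form, so a ring of five atoms closes, C1-C5 drops from a triple to a double bond, and C3-N9 drops to a single bond.

What would you expect from these structures? The forecaster reasoned that the ylide should be very reactive, since no group on it delocalizes the negative charge on C7. The forecaster judged the alkyne unactivated, and it expected the methyl and cyclobutyl groups to resist the approach. For the reaction energy, the forecaster reasoned that turning a charge-separated ylide and a carbon-carbon pi bond into two new sigma bonds should be strongly exothermic, and it expected the new alkene to be stabilized by its alkyl neighbours.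

One convention comes before any number: unless the sentence names something else, read every energy as electronic energy at ωB97M-V/def2-TZVP on geometries from B3LYP-D3(BJ)/def2-SVP in the gas phase and every barrier as measured from the separated molecules.

So how high is the climb? The calculation gives a barrier of 3.7 kcal/mol in electronic energy above the separated molecules at ωB97M-V/def2-TZVP//B3LYP-D3(BJ)/def2-SVP in the gas phase. The blind forecast of 12.0 kcal/mol for the barrier in electronic energy above the separated molecules at ωB97M-V/def2-TZVP//B3LYP-D3(BJ)/def2-SVP in the gas phase proved 8.3 kcal/mol too high.

What happens when you change the kind of energy? With zero-point energy you get a barrier of 5.4 kcal/mol in electronic energy with zero-point energy above the separated molecules at ωB97M-V/def2-TZVP//B3LYP-D3(BJ)/def2-SVP in the gas phase. Enthalpy comes next, with a barrier of 4.6 kcal/mol in enthalpy above the separated molecules at ωB97M-V/def2-TZVP//B3LYP-D3(BJ)/def2-SVP in the gas phase. The free energy shows a barrier of 18.1 kcal/mol in free energy (harmonic, 1 atm) above the separated molecules at ωB97M-V/def2-TZVP//B3LYP-D3(BJ)/def2-SVP in the gas phase. A separate treatment of the low modes gives a barrier of 17.9 kcal/mol in free energy (low modes after Grimme, 1 atm) above the separated molecules at ωB97M-V/def2-TZVP//B3LYP-D3(BJ)/def2-SVP in the gas phase.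

The standard state says at what concentration each species is counted, and for dissolved species the reference is a fixed molar concentration in place of a fixed gas pressure. On that reference the harmonic treatment gives a barrier of 16.2 kcal/mol in free energy (harmonic, 1 M) above the separated molecules at ωB97M-V/def2-TZVP//B3LYP-D3(BJ)/def2-SVP in the gas phase. With the low modes treated separately as well, you arrive at a barrier of 16.0 kcal/mol in free energy (low modes after Grimme, 1 M) above the separated molecules at ωB97M-V/def2-TZVP//B3LYP-D3(BJ)/def2-SVP in the gas phase.

And where do you start counting? Until now the zero has been the separated molecules, but the two partners can also form a complex. From that complex you find a barrier of 6.5 kcal/mol in electronic energy above the complex of the two partners at ωB97M-V/def2-TZVP//B3LYP-D3(BJ)/def2-SVP in the gas phase. The same zero gives a barrier of 10.9 kcal/mol in free energy (harmonic, 1 atm) above the complex of the two partners at ωB97M-V/def2-TZVP//B3LYP-D3(BJ)/def2-SVP in the gas phase. Counted from the complex of the two partners the barrier in electronic energy at B3LYP-D3(BJ)/def2-SVP in the gas phase is 3.8 kcal/mol higher than counted from the separated molecules. One caution: in a basis of this size each partner borrows the other's basis functions once the two are close, which lowers the complex and the transition state by a few kcal/mol against the separated molecules (basis-set superposition).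

Where does the step lead?

The step shows a reaction energy that comes to -81.0 kcal/mol in electronic energy between the minima at the two ends of the path at ωB97M-V/def2-TZVP//B3LYP-D3(BJ)/def2-SVP in the gas phase. The calculation also has a reaction energy that comes to -74.7 kcal/mol in electronic energy between the minima at the two ends of the path at B3LYP-D3(BJ)/def2-SVP in the gas phase. The molecules show a reaction energy that comes to -84.6 kcal/mol in electronic energy between the separate, relaxed molecules of the two sides at ωB97M-V/def2-TZVP//B3LYP-D3(BJ)/def2-SVP in the gas phase. The blind forecast of -66.0 kcal/mol for the reaction energy in electronic energy between the separate, relaxed molecules of the two sides at ωB97M-V/def2-TZVP//B3LYP-D3(BJ)/def2-SVP in the gas phase proved 18.6 kcal/mol too high.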